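The bonds to make and break can be read straight off the reaction as drawn: `C[C:8](O[CH:9]=[C:4](C)C)=[O:2]>>C[C@:8]12O[C@H:9]1[C:4](C)(C)[O:2]2`. In this step a carbon-carbon bond forms, a carbon-oxygen bond forms, a carbon-carbon double bond becomes a single bond and a carbon-oxygen double bond becomes a single bond; the steps of its class, steps that start from one molecule, taken from a public data set and computed anew, all share this pattern of bonds between the same elements. Of a structure only the changing bonds, and which of them have an atom in common, decide on membership; 9 non-hydrogen atoms is the largest member's size.

Two bonds have to be made, C8-C9 and C4-O2, and no bond breaks outright. C4-C9 drops to a single bond, and C8-O2 drops to a single bond. The starting molecule is an open-chain ester, the acetate of an enol, with no ring and no formal charge. C8 is the carbonyl carbon: it bears a methyl group, the doubly bonded O2 and the ester oxygen. That ester oxygen links C8 to C9, a vinyl carbon that carries one hydrogen. C4, the other end of the carbon-carbon double bond, carries two methyl groups and no hydrogen. The product is a bicycle of two fused rings, and the new C8-C9 bond is their shared edge. The ester oxygen, C8 and C9 make a three-membered ring; C8, C9, C4 and O2 make a four-membered ring. C8 now bears its methyl group, two oxygens and C9. C9 bears its hydrogen, the ester oxygen, C8 and C4. C4 bears two methyl groups, C9 and O2, and O2 is a ring oxygen between C4 and C8.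

In this class one molecule passes through the saddle point; level, geometries and harmonic frequencies: B3LYP-D3(BJ)/def2-SVP, gas phase; both barriers count from the minimum at the reactant end of the path. At absolute zero the vibrations still hold energy, the zero-point energy; its change up to the saddle point corrects the electronic barrier. This step's barrier is 77.1 kcal/mol in electronic energy and 74.8 kcal/mol with zero-point energy: a correction of -2.3 kcal/mol. The class is counted over 107 steps: their median correction is -1.6 kcal/mol, and four in five of them fall between -2.5 kcal/mol and -1.0 kcal/mol; the step told here lies inside that range. A margin of 0.9 kcal/mol around the electronic barrier less 1.6 kcal/mol took in at least four in five of these steps: keep it for a further step. The rule's answer for this step is 75.5 kcal/mol, the calculated barrier 74.8 kcal/mol; they part by 0.7 kcal/mol: inside the margin.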